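Notes to self on the ring contraction `C[C:1]1=[C:6](O)C[CH2:3][C:8]1=O>>C[C:1](=[C:8]=O)[C:6]1(O)C[CH2:3]1`. Start with what sits on the reacting atoms. The reactant `C[C:1]1=[C:6](O)C[CH2:3][C:8]1=O` is a five-membered ring. C1 carries a methyl group and is drawn with a double bond to C6. C6 carries the hydroxyl group. C8 is the ketone carbon, joined in the ring to C1 on one side and to the methylene carbon C3 on the other. One further methylene links C3 to C6. In the product `C[C:1](=[C:8]=O)[C:6]1(O)C[CH2:3]1` C6 keeps its hydroxyl group and is part of a three-membered ring with C3 and that other methylene, while C8 is left with C1 and its oxygen as a ketene.

The bookkeeping is short. C3-C6 forms. C3-C8 breaks. C6-C1 drops to a single bond and C8-C1 rises to a double bond. The reacting atoms C1, C6, C3 and C8 make a ring of four atoms at the transition state, so C3 moves from one end of the C8, C1, C6 chain to the other.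

What would one guess from the drawings alone? The forecaster reasoned that the reactant's conjugation between the hydroxyl-bearing carbon and the ketone would be given up. It reasoned that a three-membered ring and a ketene would make the product costly, so the transition state was expected to be late. The forecaster argued that a migrating saturated carbon has no lone pair or pi system to bridge with, so the barrier should be very high. It expected C3-C8 to stretch while the carbonyl straightens toward the ketene, and it expected the C3-C6 contact to be set up only near and past the saddle point, so that C3-C8 would change before C3-C6. The forecaster pictured a single saddle with no hidden intermediate, so the path should run in one stage.

Two conventions for what comes next. On energies: unless something else is named, an energy here is an electronic energy at B3LYP-D3(BJ)/def2-SVP in the gas phase, and a barrier is counted from the minimum at the reactant end of the path. On the bonding measures: by bond order is meant the Wiberg bond order in the IAO basis, by charge the IAO charge.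

Now walk the path from the reactant end. The thing to watch is C3 between its old partner C8 and its new partner C6. In the middle of the stretch the calculation gives this situation for C3: at 50% of the stretch of the path in which the bonds change the electronic energy at B3LYP-D3(BJ)/def2-SVP in the gas phase is 76.1 kcal/mol above the minimum at the reactant end of the path, with C3-C6 at 1.94 Å (bond order 0.39), C3-C8 at 2.10 Å (0.41).

How high is the top? The calculation gives a barrier of 76.5 kcal/mol in electronic energy above the minimum at the reactant end of the path at B3LYP-D3(BJ)/def2-SVP in the gas phase. A single-point check on the same geometry gives a barrier of 77.6 kcal/mol in electronic energy above the minimum at the reactant end of the path at ωB97M-V/def2-TZVP//B3LYP-D3(BJ)/def2-SVP in the gas phase. On the height, the blind forecast of 58.0 kcal/mol for the barrier in electronic energy above the minimum at the reactant end of the path at B3LYP-D3(BJ)/def2-SVP in the gas phase came out 18.5 kcal/mol too low.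

Where on the path does the top lie? Here the transition state comes at 54% of the stretch of the path in which the bonds change. On the position, the blind forecast that the transition state would be late does not hold: judged by how far the bond changes have come, the transition state is central.

Past the saddle point, look again at the two distances from C3 and at the energy on the product side; according to the calculation, at 75% of the stretch of the path in which the bonds change the electronic energy at B3LYP-D3(BJ)/def2-SVP in the gas phase is 69.9 kcal/mol above the minimum at the reactant end of the path, with C3-C6 at 1.75 Å (bond order 0.72), C3-C8 at 2.32 Å (0.13).

Do the two bonds at C3 take turns? For the new bond, C3-C6 is half changed at 56% of the stretch of the path in which the bonds change, and for the old bond, C3-C8 is half changed at 45% of that stretch. On the sequence: the blind forecast that C3-C8 would change before C3-C6 along the path has the numbers leaning its way: they put C3-C8 ahead, though not by enough on every measure for a firm call.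

Last question for these notes: does the path hold any separate phases? On that, the forecast that the path would run in one stage holds: along the path the bonds change in one stage.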